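Look at what sits around the reacting atoms in `N(/c1ccc(C)[c:3]c1OC[CH:6]=[CH2:7])=C\c1c(=O)c2c(oc1)cccc2>>c1cc(/N=C/c2coc3c(cccc3)c2=O)c2[c:3](c1C)[C@@H:6](CO2)[CH2:7]`. You see that C3 is a ring carbon carrying the unpaired electron. One of its ring neighbours bears a methyl group, and the other bears the ether oxygen of the allyl group. That oxygen is joined through a methylene group to C6, the inner alkene carbon, and C7 is the terminal alkene carbon. Which bonds change? C6-C3 forms as a new bond, and C7-C6 becomes a single bond. The step is an attack of an aryl radical on an allyl group that closes a five-membered ring.

What should you expect from these structures? The forecaster reasoned that an aryl radical would be very reactive because its unpaired electron was not delocalised into the ring. It reasoned that trading a weak alkene pi bond for a strong carbon-carbon sigma bond would release much energy, so the barrier should be low and the transition state should be early. The forecaster thought that twisting the allyl group over the ring plane would cost energy, and that this would make up much of the barrier. The forecaster judged that the methyl group should add only a little, and that the remote imine and chromone portion should have little influence. The forecaster reasoned that an early transition state would mean a long forming bond, and that the tether might shorten it slightly.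

Now the transition state: how long is the forming bond? The optimised structure has C6-C3 at 2.33 Å at the transition state, beside a C6-C3 length of 1.52 Å in the path's last minimum. The alkene bond shows C7-C6 measuring 1.32 Å at the path's reactant end, a C7-C6 distance of 1.34 Å in the transition structure and a C7-C6 distance of 1.49 Å at the product end. On the forming bond, the blind forecast of 2.25 Å for C6-C3 in the transition structure was 0.08 Å too short.

How high does the barrier lie? The zero is the minimum at the start of the path, with gas-phase electronic energy. A neural network potential named OrbMol v2 gave both geometries and energies. For this step you get a barrier that comes to 4.1 kcal/mol. The blind forecast of 6.0 kcal/mol for the barrier came out 1.9 kcal/mol too high. A single initial conformer lies behind the barrier.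

And where does the step land? The calculation finds a reaction energy that comes to -33.9 kcal/mol from one end of the path to the other. The potential approximates ωB97M-V in def2-TZVPD.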